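Which bonds have to be made and broken, label by label, when `FC=[C:7]=[O:4].CC[C:5](C)=[C:9]=O>>CC[C@:5]1(C)/[C:7](=C/F)[O:4][C:9]1=O` is read from left to right?

The step drawn here, read from left to right, is a [2+2] cycloaddition of two ketenes to a 4-alkylidene beta-lactone (the diketene type). Two bonds form: C5-C7 joins the two molecules carbon to carbon, and C9-O4 joins them carbon to oxygen. No bond between two atoms is lost outright. What goes instead is one bond of each of two double bonds: C5-C9 drops to a single bond, and C7-O4 drops to a single bond.

Now the molecules behind those labels. On the left stands fluoroketene, `[O:4]=[C:7]=CF`, in which C7 is the central carbon of the ketene and O4 its oxygen. Beside it stands ethylmethylketene, `CC[C:5](C)=[C:9]=O`, in which C9 is the central carbon and C5 is the end carbon, the one carrying the ethyl and methyl groups. On the right stands a single molecule, `CC[C@@:5]1(C)[C:9](=O)[O:4]/[C:7]1=C\F`, built on a four-membered ring. That ring runs C5, C7, O4, C9 and back to C5. The ethyl group, the methyl group, C7 and C9 make C5 a stereocentre, and the drawing gives it one configuration. C7 carries the alkylidene group, a double bond outside the ring to the carbon bearing the fluorine, and the drawing places that fluorine cis to O4.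

Energies, geometries and harmonic frequencies alike come from B3LYP-D3(BJ)/def2-SVP, gas phase; each reaction energy is the difference between the separate, relaxed molecules of the two sides: what the product side has, less what the reactant side has; in this class two molecules become one; free energies are for ideal gases at 298.15 K, each species at 1 atm. In electronic energy the reaction energy is -43.4 kcal/mol, in free energy -25.5 kcal/mol: this step's correction comes to +17.9 kcal/mol. Two molecules end as one, so free motion has turned into vibration: the entropy term alone comes to +14.8 kcal/mol; the remaining +3.1 kcal/mol of the correction comes from zero-point energy and thermal enthalpy. Leaving the class aside and counting all 22,021 computed steps in which two molecules become one, none larger than 28 non-hydrogen atoms, the median correction is +18.1 kcal/mol, four in five from +16.1 kcal/mol to +19.7 kcal/mol; a step of an unknown class can go by this: add 18.1 kcal/mol to its electronic reaction energy, give or take 2.0 kcal/mol. That margin comes from the classes counted, most of them cycloadditions, and does not hold for every class: many steps that join two molecules add only about 15 kcal/mol. +17.4 kcal/mol is the median correction of 134 counted steps of this one class; four in five of them lie from +16.9 kcal/mol to +18.1 kcal/mol; the step told here stands inside that range. With the class known, add 17.4 kcal/mol to a further step's electronic reaction energy to get the one in free energy, with a margin of 0.7 kcal/mol, as far as that range reaches from the median; a margin here is on the correction alone, not on the reaction energy's own accuracy. For this step the coarser estimate is -25.3 kcal/mol, the computed value -25.5 kcal/mol: 0.2 kcal/mol away, inside the coarser rule's margin of 2.0 kcal/mol. The class's rule, worked likewise: -43.4 kcal/mol plus 17.4 kcal/mol gives -26.0 kcal/mol, 0.5 kcal/mol from the computed -25.5 kcal/mol, inside the class's margin of 0.7 kcal/mol; here the coarser rule comes nearer.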